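`C=[CH:8][N:9](C)[C:2](O)=[O:3]`

Notes for later, one molecule in and one molecule out: the drawing puts a vinyl group, a methyl group and an acid carbon, C2, on the nitrogen N9, with a hydroxyl group and the carbonyl oxygen O3 on C2: `C=[CH:8][N:9](C)[C:2](O)=[O:3]>>C=[CH:8][O:3]/[C:2](O)=[N:9]/C`. The steps of one class all share one pattern of changing bonds between the same elements; in this step a carbon-oxygen bond forms, a carbon-nitrogen bond breaks, a carbon-nitrogen single bond becomes a double bond and a carbon-oxygen double bond becomes a single bond; the members are steps that start from one molecule, taken from two public data sets and computed anew. Of a structure only the changing bonds, and which of them have an atom in common, decide on membership; 10 non-hydrogen atoms is the largest member's size.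

The reactant is a carbamic acid whose nitrogen has three carbon neighbours and carries no hydrogen. C8 is the inner carbon of the vinyl group: it bears one hydrogen and is double-bonded to a methylene end. The neighbours of N9 are C8, the methyl carbon and C2. C2 is the acid carbon, joined to N9, to the hydroxyl oxygen and, by its double bond, to O3, which has no other neighbour. In this step the vinyl group leaves nitrogen for oxygen: C8-O3 forms and N9-C8 breaks. N9-C2 rises to a double bond, and C2-O3 drops to a single bond. At the saddle point, C8, O3, C2 and N9 make up a ring of four atoms. In the product, O3 links the vinyl group to C2, and N9 is an imine nitrogen bearing the methyl group and its double bond to C2.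

Counted from the minimum at the reactant end of the path: electronic energies, gas phase, geometries from B3LYP-D3(BJ)/def2-SVP throughout. -1.6 kcal/mol: by so much this step's barrier moves from B3LYP-D3(BJ)/def2-SVP, 71.4 kcal/mol, to ωB97M-V/def2-TZVP, 69.8 kcal/mol. Among the 122 steps of its class computed alike the median move is -1.3 kcal/mol; between -2.6 kcal/mol and +2.0 kcal/mol lie eight of ten: this step lies inside that span. The class's median move, -1.3 kcal/mol, is smaller than the allowance, so it is the allowance that counts; for a next step of this class computed alike, add the class's median to its barrier at B3LYP-D3(BJ)/def2-SVP and allow 3.3 kcal/mol either way for the barrier at ωB97M-V/def2-TZVP: of the steps counted, eight of ten or more bear that out. Taken as it is, this step's barrier at B3LYP-D3(BJ)/def2-SVP misses the one at ωB97M-V/def2-TZVP by 1.6 kcal/mol; the class's median added gives a sum of 70.1 kcal/mol, 0.3 kcal/mol away: within the allowance. The 122 steps counted include this step.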